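`[CH2:1]=[NH+:8][CH2-:7].CC(C)(C)[CH:9]=[CH2:6]`

The bonds to be made are C1-C6 and C7-C9, both of them new, in the reaction `[CH2:1]=[NH+:8][CH2-:7].CC(C)(C)[CH:9]=[CH2:6]>>CC(C)(C)[C@@H:9]1[CH2:7][NH:8][CH2:1][CH2:6]1`. C1-N8 drops to a single bond, and C6-C9 drops to a single bond. N8-C7 is drawn single on both sides of the arrow. No atom loses a neighbour: C1 gains C6, C7 gains C9, and every atom keeps what it is bonded to at the start.

What does each molecule bring? The chain `[CH2:1]=[NH+:8][CH2-:7]` has three heavy atoms. C1 is a methylene end with a double bond to N8, N8 carries one hydrogen and a formal positive charge, and C7 is the other carbon end, with a formal negative charge. The alkene `[CH2:6]=[CH:9]C(C)(C)C` has two carbons in its double bond: C6 is a bare methylene end, and C9 holds one hydrogen and the tert-butyl group.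

Which end meets which? C1 joins C6, and C7 joins C9, with the tert-butyl group on C9. Read around the product `CC(C)(C)[C@H:9]1[CH2:6][CH2:1][NH:8][CH2:7]1`, the ring runs C9, C7, N8, C1, C6 and back to C9, a ring of five atoms as drawn. C7 stands between C9 and N8, and the tert-butyl group stays outside the ring. C9 now has four different groups on it and is drawn as a stereocentre.

What becomes of the formal charges? The product as drawn bears none. N8 is a neutral ring amine that keeps its hydrogen, and both double bonds of the starting molecules are gone.

What shape does the saddle point have? At the transition state the reacting atoms form a ring of five atoms, and the arrangement is exo.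

Energies are electronic, at B3LYP-D3(BJ)/def2-SVP; the barrier is counted from the complex of the two partners; each number in a solvent rests on single points at the gas-phase geometries and is set against the gas phase; 0.5 kcal/mol or less counts as about the same. In the calculation this step has a barrier of 7.7 kcal/mol in the gas phase.

In acetonitrile the conductor-like model lowers the barrier by 0.5 kcal/mol and SMD lowers it by 1.0 kcal/mol: the first counts as about the same as in the gas phase. In toluene the conductor-like model lowers the barrier by 0.3 kcal/mol and SMD lowers it by 0.4 kcal/mol: both count as about the same as in the gas phase. Acetonitrile and toluene leave the barrier about where the other does, 0.2 kcal/mol apart, both in the conductor-like model.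

Charges are IAO charges. The labelled atoms are C1 and C7, the two carbons of the chain, N8, the nitrogen between them, and C6 and C9, the two alkene carbons, and at them C1-C6 and C7-C9 form, and C1-N8 and C6-C9 drop to single bonds. At the transition state the labelled atoms bear about as much charge, signs aside, as at the reactant end of the path. Of every 100 steps computed alike whose labelled atoms bear about as much charge, signs aside, at the transition state, acetonitrile in the conductor-like model lowers the barrier in 51, leaves it about the same in 33 and raises it in 16: this step is one of the 33 with about the same barrier; in SMD acetonitrile lowers this step's barrier.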